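A: Start from the drawing, `N#[C:7][CH2:6][NH:1][CH:2]=[O:3]`. C6 is a methylene carbon that carries the cyano carbon C7 on one side and the nitrogen N1, with its hydrogen, on the other. N1 is bonded to the formyl carbon C2, and C2 is double-bonded to O3.

B: And the product?

A: `N#[C:7][O+:3]=[CH:2][NH:1][CH2-:6]`. The cyano group now sits on oxygen. O3-C7 forms and C6-C7 breaks. As drawn, C6 is left with a negative formal charge and O3 takes a positive one. The reacting atoms C7, C6, N1, C2 and O3 make a ring of five atoms at the transition state.

B: What would one expect from the drawings alone?

A: The forecaster reasoned that a product with separated charges and no surrounding medium should lie high above the neutral reactant. From that it expected a transition state close to the product in character. It also expected a very costly climb.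

B: And the two bonds at C7?

A: The forecaster thought the carbonyl oxygen a weak nucleophile, so that the new bond should form reluctantly. It therefore guessed that the cyano carbon would come loose from the methylene carbon before the oxygen captured it. The forecaster pictured a single climb to a bridged arrangement and a short descent, so it expected no intermediate on the way.

B: Then walk the path. Conventions, please.

A: For the energies, the level is B3LYP-D3(BJ)/def2-SVP in the gas phase and the energies are given in electronic energy, unless something else is named; a barrier is counted from the minimum at the reactant end of the path. For the bonds, bond orders are Wiberg bond orders in the IAO basis.

B: Take a point on the way in. Where does C7 stand between its two partners?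

A: The calculation gives this answer for the cyano carbon: at 25% of the stretch of the path in which the bonds change the electronic energy at B3LYP-D3(BJ)/def2-SVP in the gas phase is 40.9 kcal/mol above the minimum at the reactant end of the path, with O3-C7 at 1.81 Å (bond order 0.27), C6-C7 at 1.67 Å (0.93).

B: Next I would look at the top of the profile, again at both contacts of C7.

A: There at 80% of that stretch the energy is 87.0 kcal/mol, with O3-C7 at 1.39 Å (bond order 0.96), C6-C7 at 2.31 Å (0.27).

B: Is that the saddle point itself?

A: Yes, the transition state lies at 80% of the stretch of the path in which the bonds change. On its position, the blind forecast that the transition state would be late holds: judged by how far the bond changes have come, the transition state is late.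

B: Which of the two bonds moves when?

A: The calculation places two marks. O3-C7 reaches half of its change at 49% of the stretch of the path in which the bonds change. C6-C7 reaches half of its change at 63% of that stretch. On the sequence, the blind forecast that C6-C7 would change before O3-C7 along the path has the numbers leaning against it: they put O3-C7 ahead, though not by enough on every measure for a firm call.

B: Any pause on the way?

A: On the shape of the profile, the forecast that the path would run in one stage holds: the path runs in one stage.

B: How high is the climb, then?

A: The calculation gives a barrier of 87.0 kcal/mol in electronic energy above the minimum at the reactant end of the path at B3LYP-D3(BJ)/def2-SVP in the gas phase. Energies recomputed on the same geometries give a barrier of 92.9 kcal/mol in electronic energy above the minimum at the reactant end of the path at ωB97M-V/def2-TZVP//B3LYP-D3(BJ)/def2-SVP in the gas phase.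

B: And the guessed height?

A: On the height, the blind forecast of 75.0 kcal/mol for the barrier in electronic energy above the minimum at the reactant end of the path at B3LYP-D3(BJ)/def2-SVP in the gas phase came out 12.0 kcal/mol too low.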